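I look at the drawing first: `CO[C:1]1=[C:3]([Si](C)(C)C)[CH2:8][S:7](=O)(=O)[CH2:4]1>>CO[C:1]([C:3]([Si](C)(C)C)=[CH2:8])=[CH2:4].O=[S:7]=O`. C1 carries a methoxy group. C3 carries a trimethylsilyl group. C1 and C3 share the ring double bond. S7 carries two oxygens and stands between the methylene carbons C4 and C8. The ring of the reactant has five members.

As drawn, from left to right, this step is a cheletropic loss of sulfur dioxide from a 3-sulfolene to a diene.

So I list what must change. C8-S7 breaks. C4-S7 breaks. C3-C1 drops to a single bond. C8-C3 rises to a double bond. C1-C4 rises to a double bond.

How high should the climb be? The forecaster reasoned that both carbon-sulfur bonds would loosen at once. It reasoned that the forming pi system would repay only part of that cost. It expected the methoxy group to help by donation into the forming diene. The silyl group should help by its polarizability. The barrier should then sit below that of an unsubstituted ring.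

And the end of the step? The forecaster expected the electronic energy to finish uphill after two carbon-sulfur bonds are lost. It thought the gain in conjugation would offset only part of that cost.

Now I need energies. What follows is electronic energy at ωB97M-V/def2-TZVP on geometries from B3LYP-D3(BJ)/def2-SVP in the gas phase wherever nothing else is named, with each barrier counted from the reactant at its lowest located minimum.

I begin with the bare climb. The calculation gives a barrier in electronic energy above the reactant at its lowest located minimum at ωB97M-V/def2-TZVP//B3LYP-D3(BJ)/def2-SVP in the gas phase that comes to 30.6 kcal/mol. As for the height of that climb, the blind forecast of 34.0 kcal/mol for the barrier in electronic energy above the reactant at its lowest located minimum at ωB97M-V/def2-TZVP//B3LYP-D3(BJ)/def2-SVP in the gas phase lies 3.4 kcal/mol over the calculated value.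

Now I go through the other kinds of energy, one at a time. Zero-point energy is my first correction. With it the step has a barrier in electronic energy with zero-point energy above the reactant at its lowest located minimum at ωB97M-V/def2-TZVP//B3LYP-D3(BJ)/def2-SVP in the gas phase that comes to 29.1 kcal/mol. Enthalpy is my next stop. Here I write down a barrier in enthalpy above the reactant at its lowest located minimum at ωB97M-V/def2-TZVP//B3LYP-D3(BJ)/def2-SVP in the gas phase that comes to 29.2 kcal/mol.

The free energy of activation is the difference in free energy between the saddle point and the reactant. I take the harmonic treatment first. It yields a barrier in free energy (harmonic, 1 atm) above the reactant at its lowest located minimum at ωB97M-V/def2-TZVP//B3LYP-D3(BJ)/def2-SVP in the gas phase that comes to 29.5 kcal/mol. Then I turn to the low modes. That treatment yields a barrier in free energy (low modes after Grimme, 1 atm) above the reactant at its lowest located minimum at ωB97M-V/def2-TZVP//B3LYP-D3(BJ)/def2-SVP in the gas phase that comes to 29.2 kcal/mol. The standard state is my last change. For the harmonic case I note a barrier in free energy (harmonic, 1 M) above the reactant at its lowest located minimum at ωB97M-V/def2-TZVP//B3LYP-D3(BJ)/def2-SVP in the gas phase that comes to 29.5 kcal/mol. For the low-mode case I note a barrier in free energy (low modes after Grimme, 1 M) above the reactant at its lowest located minimum at ωB97M-V/def2-TZVP//B3LYP-D3(BJ)/def2-SVP in the gas phase that comes to 29.2 kcal/mol.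

Next I check the zero of the count. The minimum at the reactant end of the path is a starting point of its own. There I find a barrier in electronic energy above the minimum at the reactant end of the path at ωB97M-V/def2-TZVP//B3LYP-D3(BJ)/def2-SVP in the gas phase that comes to 30.6 kcal/mol.

Finally, I ask where the step leads. The path ends with a reaction energy in electronic energy between the minima at the two ends of the path at ωB97M-V/def2-TZVP//B3LYP-D3(BJ)/def2-SVP in the gas phase that comes to 11.6 kcal/mol. A second figure for that span is a reaction energy in electronic energy between the minima at the two ends of the path at B3LYP-D3(BJ)/def2-SVP in the gas phase that comes to -3.2 kcal/mol. The last figure I need is a reaction energy in electronic energy between the separate, relaxed molecules of the two sides at ωB97M-V/def2-TZVP//B3LYP-D3(BJ)/def2-SVP in the gas phase that comes to 17.2 kcal/mol. The blind forecast of 14.0 kcal/mol for the reaction energy in electronic energy between the separate, relaxed molecules of the two sides at ωB97M-V/def2-TZVP//B3LYP-D3(BJ)/def2-SVP in the gas phase lies 3.2 kcal/mol under the calculated value.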